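Look first at the step as drawn: `C[C:8](/[CH:7]=[CH:9]/COC[CH:1]=[CH2:6])=[CH2:5]>>C[C:8]1=[CH:7][C@@H:9]2COC[C@H:1]2[CH2:6][CH2:5]1`. What sits on the reacting atoms? C8 carries a methyl group, and its neighbour C5 is a bare methylene end. C7 and C6 each carry no substituent, C6 being the methylene end of a terminal alkene. C9 and C1 hold the two ends of a tether of carbon, oxygen and carbon. Which bonds change? Two bonds form, C9-C1 and C5-C6. C7-C8 rises to a double bond, while C9-C7, C8-C5 and C1-C6 each drop to a single bond. The product is bicyclic, a six-membered carbon ring fused to a five-membered ring that holds the oxygen.

As drawn, from left to right, this step is an intramolecular Diels-Alder reaction.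

The saddle point in question is the trans one.

What would you expect from the structures alone? The forecaster reasoned that nothing activated the terminal alkene. It thought the step would behave like a thermal reaction of two plain hydrocarbon pi systems. The forecaster judged that the tether would hold the partners close. A link of three atoms should still bend the tether and twist the diene somewhat. The forecaster expected the barrier of a step without activation. For the energy of reaction, the forecaster reasoned that trading two pi bonds for two sigma bonds would be favourable. It expected the fused five-membered ring to take something back.

So how high is the barrier? Fix the terms now: the level is ωB97M-V/def2-TZVP//B3LYP-D3(BJ)/def2-SVP in the gas phase, the energies are given in electronic energy and a barrier is counted from the reactant at its lowest located minimum, unless something else is named. The calculation gives a 27.9 kcal/mol barrier in electronic energy above the reactant at its lowest located minimum at ωB97M-V/def2-TZVP//B3LYP-D3(BJ)/def2-SVP in the gas phase.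

The blind forecast of 26.0 kcal/mol for the barrier in electronic energy above the reactant at its lowest located minimum at ωB97M-V/def2-TZVP//B3LYP-D3(BJ)/def2-SVP in the gas phase turned out 1.9 kcal/mol too low, which counts as a hit.

Now the starting point of the count. The path begins at a minimum of its own, and from there you get a 23.8 kcal/mol barrier in electronic energy above the minimum at the reactant end of the path at ωB97M-V/def2-TZVP//B3LYP-D3(BJ)/def2-SVP in the gas phase.

Next, keep the geometries and change the method. On the geometries optimised at B3LYP-D3(BJ)/def2-SVP, the saddle point's and those of the minima on both sides, the barrier in electronic energy above the reactant at its lowest located minimum in the gas phase comes to 22.8 kcal/mol at B3LYP-D3(BJ)/def2-SVP, 22.4 kcal/mol at B3LYP-D3(BJ)/6-31G(d), 27.6 kcal/mol at M06-2X/def2-TZVP, 20.1 kcal/mol at PBE0-D3(BJ)/def2-SVP and 27.9 kcal/mol at ωB97M-V/def2-TZVP.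

Take the level of the geometries as your reference. With the first of the others, going from B3LYP-D3(BJ)/def2-SVP to B3LYP-D3(BJ)/6-31G(d)//B3LYP-D3(BJ)/def2-SVP, in electronic energy in the gas phase, moves the barrier, counted from the reactant at its lowest located minimum, by 0.4 kcal/mol: the two values count as about the same. For the second, going from B3LYP-D3(BJ)/def2-SVP to M06-2X/def2-TZVP//B3LYP-D3(BJ)/def2-SVP, in electronic energy in the gas phase, raises the barrier, counted from the reactant at its lowest located minimum, by 4.8 kcal/mol. And for the third, going from B3LYP-D3(BJ)/def2-SVP to PBE0-D3(BJ)/def2-SVP//B3LYP-D3(BJ)/def2-SVP, in electronic energy in the gas phase, lowers the barrier, counted from the reactant at its lowest located minimum, by 2.7 kcal/mol.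

What happens when you surround the molecule with a continuum? Going from the gas phase to a conductor-like polarizable continuum model of toluene at B3LYP-D3(BJ)/def2-SVP, in electronic energy, moves the barrier, counted from the reactant at its lowest located minimum, by 0.2 kcal/mol: the two values count as about the same, and going from the gas phase to the SMD (solvation model based on density) continuum model of toluene at B3LYP-D3(BJ)/def2-SVP, in electronic energy, moves the barrier, counted from the reactant at its lowest located minimum, by 0.0 kcal/mol: the two values count as about the same. With the second solvent, going from the gas phase to a conductor-like polarizable continuum model of acetonitrile at B3LYP-D3(BJ)/def2-SVP, in electronic energy, moves the barrier, counted from the reactant at its lowest located minimum, by 0.4 kcal/mol: the two values count as about the same, and going from the gas phase to the SMD (solvation model based on density) continuum model of acetonitrile at B3LYP-D3(BJ)/def2-SVP, in electronic energy, moves the barrier, counted from the reactant at its lowest located minimum, by 0.0 kcal/mol: the two values count as about the same.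

Where does the step lead?

The step ends with a reaction energy of -37.4 kcal/mol in electronic energy between the reactant and the product, each at its lowest located minimum at ωB97M-V/def2-TZVP//B3LYP-D3(BJ)/def2-SVP in the gas phase.

The blind forecast of -38.0 kcal/mol for the reaction energy in electronic energy between the reactant and the product, each at its lowest located minimum at ωB97M-V/def2-TZVP//B3LYP-D3(BJ)/def2-SVP in the gas phase turned out 0.6 kcal/mol too low, which counts as a hit.

The path shows a reaction energy of -41.5 kcal/mol in electronic energy between the minima at the two ends of the path at ωB97M-V/def2-TZVP//B3LYP-D3(BJ)/def2-SVP in the gas phase.

The calculation also has a reaction energy of -39.0 kcal/mol in electronic energy between the minima at the two ends of the path at B3LYP-D3(BJ)/def2-SVP in the gas phase.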